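The groups at the reacting atoms can be read straight off the drawing of the step: `c1ccc([C:8](COC/[CH:9]=[CH:3]/[CH:5]=[CH2:4])=[CH2:6])nc1>>c1ccc([C@@:8]23COC[C@@H:9]2[CH:3]=[CH:5][CH2:4][CH2:6]3)nc1`. As drawn, from left to right, this step is an intramolecular Diels-Alder reaction. The reactant side is one molecule, open-chain apart from its pyridine ring. C8 is a doubly bonded carbon that carries two groups: a pyridine ring, attached through the ring carbon next to the nitrogen, and a methylene group bonded to an ether oxygen. Its partner in the double bond, C6, is a methylene end with two hydrogens. On the far side of the oxygen, a second methylene group is bonded to C9, one end of the diene. The diene is the chain of C9, C3, C5 and C4, with double bonds at C3-C9 and C4-C5 and a single bond at C3-C5. C9, C3 and C5 each carry one hydrogen, and C4 is a methylene end. The product side is one molecule with two rings that share the C8-C9 bond. Two bonds form, C4-C6 and C8-C9. C3-C5 rises to a double bond. C4-C5 drops to a single bond. C3-C9 drops to a single bond. C6-C8 drops to a single bond. The six-membered ring is all carbon: C8, C9, C3, C5, C4 and C6, with its one double bond at C3-C5. The five-membered ring holds C8, C9, the two methylene groups and the oxygen. In the product, C8 carries the pyridine ring and no hydrogen, C9 carries one hydrogen, and C4 and C6 are neighbouring methylene groups. Each reaction energy is taken between the reactant and the product, each at its lowest located minimum; all energies are electronic energies in the gas phase; one set of geometries, optimised at B3LYP-D3(BJ)/def2-SVP, serves both levels. This step's reaction energy is -33.9 kcal/mol at B3LYP-D3(BJ)/def2-SVP and -38.9 kcal/mol at ωB97M-V/def2-TZVP; the shift is -5.0 kcal/mol. Over 360 counted steps of this class, the median shift is -3.7 kcal/mol, with eight of ten between -4.9 kcal/mol and -2.0 kcal/mol; this step is among those counted and lies under that span. For a further step of this class, its reaction energy at B3LYP-D3(BJ)/def2-SVP less 3.7 kcal/mol stands for the one at ωB97M-V/def2-TZVP, usually to within 1.7 kcal/mol (how far the span above reaches from its median); the margin is on the shift between the two levels alone, not on how accurate either level is. Applied to this step, the rule turns -33.9 kcal/mol into -37.6 kcal/mol (less 3.7 kcal/mol), against -38.9 kcal/mol at ωB97M-V/def2-TZVP, 1.3 kcal/mol away, inside the margin; a step beyond the span's end nearer the median can still lie inside the margin, which is the span's longer side.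

How often such an estimate holds was counted on some computed cases of the class; for further cases it may hold less often.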